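Notes to self on this step. In `CO/[CH:4]=[CH:8]/[CH:2]=[CH2:9]` the methoxy group sits on C4, one end of the chain C4, C8, C2, C9, and C9 is a methylene end. In `Clc1ccccc1[CH:5]=[O:7]` C5 is the aldehyde carbon, double-bonded to O7 and attached to a benzene ring with a chlorine ortho to it.

Written out, the step is `CO/[CH:4]=[CH:8]/[CH:2]=[CH2:9].Clc1ccccc1[CH:5]=[O:7]>>CO[C@H:4]1[CH:8]=[CH:2][CH2:9][C@@H:5](c2ccccc2Cl)[O:7]1`. The step drawn here, read from left to right, is a hetero-Diels-Alder reaction of a diene with a heterodienophile. C9-C5 forms and C4-O7 forms, which closes a six-membered ring containing O7. C2-C8 rises to a double bond. C9-C2 drops to a single bond, C8-C4 drops to a single bond, and C5-O7 drops to a single bond. The transition state taken here is the endo one.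

Before any number, what should the climb look like? The forecaster reasoned that a carbonyl partner without a Lewis acid would be reluctant. It thought that losing the conjugation of the carbonyl with the ring would cost something. The barrier should therefore lie noticeably above that of an activated all-carbon cycloaddition. The forecaster expected a clearly downhill reaction energy since two pi bonds would become two sigma bonds. It reasoned that the reaction would be less downhill than a carbon-carbon case because the new carbon-oxygen sigma bond would replace a strong carbonyl pi bond.

Now the climb itself. Here the level is ωB97M-V/def2-TZVP//B3LYP-D3(BJ)/def2-SVP in the gas phase, energies are told in electronic energy and a barrier is measured from the separated molecules, save where something else is named. For the saddle point the calculation gives a barrier of 15.8 kcal/mol at ωB97M-V/def2-TZVP//B3LYP-D3(BJ)/def2-SVP in the gas phase, in electronic energy, above the separated molecules. The blind forecast of 27.0 kcal/mol for the barrier in electronic energy above the separated molecules at ωB97M-V/def2-TZVP//B3LYP-D3(BJ)/def2-SVP in the gas phase came out 11.2 kcal/mol too high.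

That is the plain electronic number, so next I walk through the kinds of energy. Zero-point energy comes in with a barrier of 17.4 kcal/mol at ωB97M-V/def2-TZVP//B3LYP-D3(BJ)/def2-SVP in the gas phase, in electronic energy with zero-point energy, above the separated molecules. Enthalpy brings a barrier of 16.7 kcal/mol at ωB97M-V/def2-TZVP//B3LYP-D3(BJ)/def2-SVP in the gas phase, in enthalpy, above the separated molecules. The quantity of activation that enters a rate constant is the difference between the transition state and the reactants in their standard state. The harmonic treatment yields a barrier of 30.8 kcal/mol at ωB97M-V/def2-TZVP//B3LYP-D3(BJ)/def2-SVP in the gas phase, in free energy (harmonic, 1 atm), above the separated molecules. The low modes after Grimme give a barrier of 31.8 kcal/mol at ωB97M-V/def2-TZVP//B3LYP-D3(BJ)/def2-SVP in the gas phase, in free energy (low modes after Grimme, 1 atm), above the separated molecules. Last comes the standard state, with a barrier of 28.9 kcal/mol at ωB97M-V/def2-TZVP//B3LYP-D3(BJ)/def2-SVP in the gas phase, in free energy (harmonic, 1 M), above the separated molecules. Its partner with the Grimme treatment is a barrier of 29.9 kcal/mol at ωB97M-V/def2-TZVP//B3LYP-D3(BJ)/def2-SVP in the gas phase, in free energy (low modes after Grimme, 1 M), above the separated molecules.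

Now keep the geometries, swap the method, and go back to electronic energy. With the saddle point and the minima on both sides kept as optimised at B3LYP-D3(BJ)/def2-SVP, the barrier in electronic energy above the separated molecules in the gas phase comes to 11.5 kcal/mol at B3LYP-D3(BJ)/def2-SVP, 21.2 kcal/mol at B3LYP/6-31G(d), 15.4 kcal/mol at B3LYP-D3(BJ)/def2-TZVP, 16.1 kcal/mol at ωB97X-D/6-311+G(d,p) and 15.8 kcal/mol at ωB97M-V/def2-TZVP. Taken one at a time, set against B3LYP-D3(BJ)/def2-SVP, B3LYP/6-31G(d)//B3LYP-D3(BJ)/def2-SVP raises the barrier, counted from the separated molecules, by 9.7 kcal/mol; both barriers are in electronic energy in the gas phase. Next, set against B3LYP-D3(BJ)/def2-SVP, B3LYP-D3(BJ)/def2-TZVP//B3LYP-D3(BJ)/def2-SVP raises the barrier, counted from the separated molecules, by 3.9 kcal/mol; both barriers are in electronic energy in the gas phase. Then, set against B3LYP-D3(BJ)/def2-SVP, ωB97X-D/6-311+G(d,p)//B3LYP-D3(BJ)/def2-SVP raises the barrier, counted from the separated molecules, by 4.6 kcal/mol; both barriers are in electronic energy in the gas phase.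

Where does the step lead? The path ends with a -23.9 kcal/mol reaction energy at ωB97M-V/def2-TZVP//B3LYP-D3(BJ)/def2-SVP in the gas phase, in electronic energy, between the minima at the two ends of the path. The geometry's own level gives a -19.4 kcal/mol reaction energy at B3LYP-D3(BJ)/def2-SVP in the gas phase, in electronic energy, between the minima at the two ends of the path. The separate molecules show a -26.1 kcal/mol reaction energy at ωB97M-V/def2-TZVP//B3LYP-D3(BJ)/def2-SVP in the gas phase, in electronic energy, between the separate, relaxed molecules of the two sides. The blind forecast of -16.0 kcal/mol for the reaction energy in electronic energy between the separate, relaxed molecules of the two sides at ωB97M-V/def2-TZVP//B3LYP-D3(BJ)/def2-SVP in the gas phase came out 10.1 kcal/mol too high.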